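Look at the groups on the reacting atoms of `C[S@@:6](=[O:8])[CH2:2][CH2:1]C=O>>C[S:6][OH:8].O=C[CH:1]=[CH2:2]`. An aldehyde group sits on C1, and S6 sits on C2. The step drawn here, read from left to right, is a sulfoxide syn elimination. What do you have on the left? One molecule, in which C1 and C2 are two linked methylene carbons and C1 also carries H1. S6 carries a methyl group and O8, and its configuration is drawn as defined. What stands on the right? Two molecules: methanesulfenic acid, a chain of the methyl group, S6, O8 and H1; and propenal, in which the aldehyde group sits on a carbon-carbon double bond. Which bond is new? H1-O8 forms, as H1 passes from C1 to O8. Which bonds are gone? H1-C1 and C2-S6 break. C1-C2 rises to a double bond, and the sulfur-oxygen bond, drawn double on the left, is drawn single on the right. By reaction energy is meant the difference between the separate, relaxed molecules of the two sides; one set of geometries, optimised at B3LYP-D3(BJ)/def2-SVP, serves both levels; electronic energies in the gas phase are used throughout. From M06-2X/def2-TZVP to ωB97M-V/def2-TZVP this step's reaction energy goes from 15.5 kcal/mol to 17.4 kcal/mol: the reaction energy shifts by +1.9 kcal/mol. For this class (87 counted steps), the median shift is +1.9 kcal/mol and eight of ten fall between +1.5 kcal/mol and +2.3 kcal/mol; among those counted, this step lies inside that span. On a further step of the class, the class's rule gives its reaction energy at ωB97M-V/def2-TZVP as the one at M06-2X/def2-TZVP plus 1.9 kcal/mol, usually to within 0.4 kcal/mol, as far as that span reaches from the median; the margin tells how well the one level can stand in for the other in this class, not how accurate either is. Worked on this step, 15.5 kcal/mol plus 1.9 kcal/mol makes 17.4 kcal/mol: the value at ωB97M-V/def2-TZVP, to the tenth.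

How often such an estimate holds was counted on some computed cases of the class; for further cases it may hold less often.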